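Student: How does the five-membered ring close in this addition, and how high is the climb?

Tutor: Start with what the drawings show. Partner A is `COC(=O)[CH:5]=[N+:9]=[N-:1]`, which bears N1, C5 and N9, and partner B is `[CH2:4]=[CH:7]C(N)=O`, which bears C4 and C7. In `COC(=O)[CH:5]=[N+:9]=[N-:1]`, C5 bears a hydrogen and the methyl ester group and is joined to N9, which is joined to the terminal N1. In `NC(=O)[CH:7]=[CH2:4]`, C7 bears the primary amide group, and C4 is an unsubstituted methylene end. The product `COC(=O)[C@@H:5]1[N:9]=[N:1][C@@H:7](C(N)=O)[CH2:4]1` has a ring made of these five atoms. Two new bonds are needed for that. C5-C4 forms between the ester-bearing carbon and the methylene end. N1-C7 forms between the terminal nitrogen and the amide-bearing carbon.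

What would one expect from the structures alone? The forecaster reasoned that C5 is the nucleophilic end of the three-atom unit, though the ester was thought to damp this. It reasoned that the amide withdraws density from the double bond, so that C4 should be the natural site of attack. Donation from C5 to C4 was therefore expected to be the main interaction, and C5-C4 was expected to be further developed than N1-C7 at the saddle point. The forecaster thought the lagging bond should also be the longer one. For the barrier, the forecaster pictured a moderately stabilised dipole, and it guessed a height usual for uncatalysed additions of this type.

Now the saddle point itself, where the reacting atoms form a ring of five. The optimised structure has 2.12 Å for C5-C4 and 2.32 Å for N1-C7 at the transition state. For the carbon-carbon contact, the forecast of 2.20 Å for C5-C4 was 0.08 Å too long, which counts as a hit. The forecast of 2.45 Å for N1-C7 was 0.13 Å too long, which counts as a hit.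

How far has each bond come? A word on definitions: the bond orders are of Wiberg's kind, in the IAO basis and the charges are IAO charges, at B3LYP-D3(BJ)/def2-SVP. In the calculation, C5-C4 stands at 41% of its change in bond order at the transition state, and N1-C7 stands at 28% of its change in bond order. The blind forecast that C5-C4 would be further along than N1-C7 at the transition state has the numbers leaning in its favour: they put C5-C4 ahead, though not by enough on every measure for a firm call. As for where the saddle point lies between the two sides, this is an early transition state.

Only now the height. The convention: energies are given in electronic energy at ωB97M-V/def2-TZVP//B3LYP-D3(BJ)/def2-SVP in the gas phase, unless something else is named, and a barrier is counted from the separated molecules. The climb comes out as a 13.5 kcal/mol barrier in electronic energy above the separated molecules at ωB97M-V/def2-TZVP//B3LYP-D3(BJ)/def2-SVP in the gas phase. Set against that number, the blind forecast of 13.0 kcal/mol for the barrier in electronic energy above the separated molecules at ωB97M-V/def2-TZVP//B3LYP-D3(BJ)/def2-SVP in the gas phase was 0.5 kcal/mol too low, which counts as a hit.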